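The step as drawn is `c1coc([C:6]2=[CH:3][C@@H:7]([SiH3:8])[CH:1]=[CH:4]2)c1>>c1coc([C:6]2=[CH:4][C@H:1]([SiH3:8])[CH:7]=[CH:3]2)c1`. On seeing it, the forecaster thought of a silicon atom that would pass between two neighbouring ring carbons.

The step drawn here, read from left to right, is a [1,5]-sigmatropic shift of a silyl group around a cyclopentadiene ring.

What do the structures show? The ring holds five carbon atoms. C6 carries the furyl group and is double-bonded to C3, C1 is double-bonded to C4, and C7 carries the silyl group between C3 and C1. The Si8-C7 bond breaks and the Si8-C1 bond forms. C7-C3 and C4-C6 each rise to a double bond, while C1-C4 and C6-C3 each drop to a single bond. The furyl group stays on C6, and no bond of the furyl ring changes. Each end of the path thus has one silicon-carbon single bond and two double bonds in the five-membered ring.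

How high would the climb be? The forecaster reasoned that C7 and C1 were adjacent in the ring. It argued that the silyl group would only have to lean across that one bond. It assumed that silicon-carbon bonds were long and relatively weak. It reasoned that a large, polarizable silicon atom would tolerate partial bonding to two carbons at once. The forecaster expected the furyl ring on C6 to help the shift. From these points the forecaster inferred a figure for the barrier.

Where would the saddle point lie along the path? The forecaster reasoned that reactant and product were mirror-related arrangements of one substitution pattern. It concluded that the transition state should be symmetric and central. The forecaster pictured silicon roughly equidistant from C1 and C7. It expected both partial bonds to be stretched beyond a normal single bond, and it guessed one and the same distance for each.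

How high is the barrier? Barriers are counted from the minimum at the reactant end of the path; unless something else is named they are given in electronic energy, in the gas phase, at ωB97M-V/def2-TZVP//B3LYP-D3(BJ)/def2-SVP. For this shift the calculation gives a 13.4 kcal/mol barrier in electronic energy above the minimum at the reactant end of the path at ωB97M-V/def2-TZVP//B3LYP-D3(BJ)/def2-SVP in the gas phase. The blind forecast of 15.0 kcal/mol for the barrier in electronic energy above the minimum at the reactant end of the path at ωB97M-V/def2-TZVP//B3LYP-D3(BJ)/def2-SVP in the gas phase came out 1.6 kcal/mol too high, which counts as a hit.

And the balance of the step as a whole? The computed value is a reaction energy of 0.7 kcal/mol in electronic energy between the minima at the two ends of the path at ωB97M-V/def2-TZVP//B3LYP-D3(BJ)/def2-SVP in the gas phase.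

Does anything interrupt the way across? The path runs in one stage.

Next come the distances around silicon. The silyl group starts out with an Si8-C7 distance of 1.92 Å at the reactant end of the path. On arrival at C1 it has an Si8-C1 distance of 1.92 Å at the product end of the path.

What do these distances look like at the saddle point? The new bond stands with an Si8-C1 distance of 2.16 Å at the transition state. The forecast of 2.25 Å for Si8-C1 came out 0.09 Å too long, which counts as a hit. Toward C7, the optimised structure has an Si8-C7 distance of 2.16 Å. The forecast of 2.25 Å for Si8-C7 came out 0.09 Å too long, which counts as a hit.

What do charges and bond orders add? By bond order is meant the Wiberg bond order in the IAO basis, by charge the IAO charge, at B3LYP-D3(BJ)/def2-SVP. Computed charges on the migrating atom run from a charge of 0.65 e on Si8 at the reactant end of the path to a charge of 0.68 e on Si8 at the transition state. For the carbon that silicon leaves, the values are a charge of -0.35 e on C7 at the reactant end of the path and a charge of -0.24 e on C7 at the transition state. For the carbon that receives it, the corresponding pair is a charge of -0.15 e on C1 at the reactant end of the path and a charge of -0.24 e on C1 at the transition state.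

How are the bonds shared out at the saddle point? The two silicon contacts have an Si8-C1 bond order of 0.43 and an Si8-C7 bond order of 0.42. One pair of ring bonds has a C7-C3 bond order of 1.36 and a C4-C6 bond order of 1.37. The other pair has a C1-C4 bond order of 1.35 and a C6-C3 bond order of 1.37.

How far have the two silicon bonds come? Si8-C1 has made 50% of its change in bond order. Si8-C7 has made 50% of its change in bond order.

Now the look of the saddle point. The blind forecast that the transition state would be central holds: the saddle point is central.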